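Look at the groups in `CC(=O)[CH:9]=[N+:8]=[N-:4].CC(C)(C)[C:2]#[C:3]C>>CC(=O)[C@@H:9]1[N:8]=[N:4][C:2](C(C)(C)C)=[C:3]1C`: C9 carries an acetyl group and one hydrogen and is the carbon end of the diazo unit, while the alkyne has a tert-butyl group on C2 and a methyl group on C3. As drawn, from left to right, this step is a 1,3-dipolar cycloaddition of a diazo compound to an alkyne. Two bonds form, C9-C3 and N4-C2, while C9-N8 drops to a single bond and C2-C3 drops to a double bond. The product has a five-membered ring with two nitrogen atoms side by side.

The forecaster reasoned that conjugation with the ketone would make the carbon end of the diazo compound less nucleophilic. It reasoned that the alkyne would bring no activation of its own. The forecaster expected a further penalty from the tert-butyl and methyl groups shielding the triple bond. It reasoned that counting from a weakly bound complex would add to the barrier as well. The forecaster expected the step to release energy strongly as the triple bond and the diazo unit gave way to new single bonds. It expected the new ring and the lost acyl conjugation to trim that gain.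

How high is the climb? The setting, unless another is named: electronic energy, ωB97M-V/def2-TZVP//B3LYP-D3(BJ)/def2-SVP, the gas phase, with a barrier measured from the complex of the two partners. The calculation arrives at a 25.4 kcal/mol barrier at ωB97M-V/def2-TZVP//B3LYP-D3(BJ)/def2-SVP in the gas phase, in electronic energy, above the complex of the two partners. The blind forecast of 22.0 kcal/mol for the barrier in electronic energy above the complex of the two partners at ωB97M-V/def2-TZVP//B3LYP-D3(BJ)/def2-SVP in the gas phase proved 3.4 kcal/mol too low.

Now the kind of energy. With zero-point energy the figure is a 25.6 kcal/mol barrier at ωB97M-V/def2-TZVP//B3LYP-D3(BJ)/def2-SVP in the gas phase, in electronic energy with zero-point energy, above the complex of the two partners. The enthalpy of activation is the difference in enthalpy between the saddle point and the complex it starts from, the heat needed at constant pressure to get there. That quantity comes to a 24.5 kcal/mol barrier at ωB97M-V/def2-TZVP//B3LYP-D3(BJ)/def2-SVP in the gas phase, in enthalpy, above the complex of the two partners. Free energy brings a 28.6 kcal/mol barrier at ωB97M-V/def2-TZVP//B3LYP-D3(BJ)/def2-SVP in the gas phase, in free energy (harmonic, 1 atm), above the complex of the two partners. The other standard state gives a 28.6 kcal/mol barrier at ωB97M-V/def2-TZVP//B3LYP-D3(BJ)/def2-SVP in the gas phase, in free energy (harmonic, 1 M), above the complex of the two partners. Treating the low modes separately yields a 27.2 kcal/mol barrier at ωB97M-V/def2-TZVP//B3LYP-D3(BJ)/def2-SVP in the gas phase, in free energy (low modes after Grimme, 1 atm), above the complex of the two partners. The same treatment in the other standard state gives a 27.2 kcal/mol barrier at ωB97M-V/def2-TZVP//B3LYP-D3(BJ)/def2-SVP in the gas phase, in free energy (low modes after Grimme, 1 M), above the complex of the two partners.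

Next, the method. Keeping the structures of the saddle point and of the minima on both sides as B3LYP-D3(BJ)/def2-SVP gave them, the barrier in electronic energy above the complex of the two partners in the gas phase is 23.1 kcal/mol at B3LYP-D3(BJ)/def2-SVP, 24.6 kcal/mol at B3LYP-D3(BJ)/def2-TZVP, 27.4 kcal/mol at M06-2X/def2-TZVP, 26.9 kcal/mol at ωB97X-D/6-311+G(d,p) and 25.4 kcal/mol at ωB97M-V/def2-TZVP. Taking the basis set first, with B3LYP-D3(BJ)/def2-SVP as the reference, B3LYP-D3(BJ)/def2-TZVP//B3LYP-D3(BJ)/def2-SVP gives a barrier, counted from the complex of the two partners, that is 1.5 kcal/mol higher, in electronic energy in the gas phase. Turning to another functional, with B3LYP-D3(BJ)/def2-SVP as the reference, M06-2X/def2-TZVP//B3LYP-D3(BJ)/def2-SVP gives a barrier, counted from the complex of the two partners, that is 4.3 kcal/mol higher, in electronic energy in the gas phase. Likewise, with B3LYP-D3(BJ)/def2-SVP as the reference, ωB97X-D/6-311+G(d,p)//B3LYP-D3(BJ)/def2-SVP gives a barrier, counted from the complex of the two partners, that is 3.8 kcal/mol higher, in electronic energy in the gas phase.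

Solvent comes last, with two models for each of two solvents. Going from the gas phase to a conductor-like polarizable continuum model of acetonitrile at B3LYP-D3(BJ)/def2-SVP, in electronic energy, raises the barrier, counted from the complex of the two partners, by 1.7 kcal/mol. Then, going from the gas phase to the SMD (solvation model based on density) continuum model of acetonitrile at B3LYP-D3(BJ)/def2-SVP, in electronic energy, raises the barrier, counted from the complex of the two partners, by 1.5 kcal/mol. Toluene gets the same pair of treatments. Going from the gas phase to a conductor-like polarizable continuum model of toluene at B3LYP-D3(BJ)/def2-SVP, in electronic energy, moves the barrier, counted from the complex of the two partners, by 0.9 kcal/mol: the two values count as about the same. Then, going from the gas phase to the SMD (solvation model based on density) continuum model of toluene at B3LYP-D3(BJ)/def2-SVP, in electronic energy, moves the barrier, counted from the complex of the two partners, by 0.6 kcal/mol: the two values count as about the same.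

The step ends with a reaction energy of -42.0 kcal/mol at ωB97M-V/def2-TZVP//B3LYP-D3(BJ)/def2-SVP in the gas phase, in electronic energy, between the minima at the two ends of the path. The path also shows a reaction energy of -37.6 kcal/mol at B3LYP-D3(BJ)/def2-SVP in the gas phase, in electronic energy, between the minima at the two ends of the path. The blind forecast of -48.0 kcal/mol for the reaction energy in electronic energy between the minima at the two ends of the path at ωB97M-V/def2-TZVP//B3LYP-D3(BJ)/def2-SVP in the gas phase proved 6.0 kcal/mol too low.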